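In `CO[C@@:4]1(C[Si](C)(C)C)[CH:7]=[CH:8][C:3]1=O>>CO/[C:4](C[Si](C)(C)C)=[CH:7]/[CH:8]=[C:3]=O` the one bond that has to break is C3-C4, and no bond has to be made between atoms that were apart. The step drawn here, read from left to right, is an electrocyclic ring opening of a cyclobutenone to a vinylketene.

The reactant, `CO[C@@:4]1(C[Si](C)(C)C)[CH:7]=[CH:8][C:3]1=O`, is built on a four-membered carbon ring. Taken in order round the ring, C3 is the carbonyl carbon, with its oxygen double-bonded outside the ring; C4 is the saturated ring carbon next to it; C7 and C8 are the two ring carbons joined by the double bond, each bearing one hydrogen; and C8 closes the ring back to C3. C4 is the stereocentre of the molecule and carries no hydrogen. Its two substituents are a methoxy group, bound through oxygen, and a trimethylsilylmethyl group, in which a methylene carbon links C4 to a silicon atom with three methyl groups. The methoxy oxygen, the methylene carbon and the silicon atom keep all their bonds in this step.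

The product, `CO/[C:4](=[CH:7]/[CH:8]=[C:3]=O)C[Si](C)(C)C`, is an open chain running from C4 through C7 and C8 to C3, with the ring gone. C3-C8 rises to a double bond, C7-C4 rises to a double bond, and C8-C7 drops to a single bond. C3 now bears C8 and its oxygen, each through a double bond. C4 is no longer a stereocentre: it is an alkene carbon holding both of its substituents, and across C7-C4 the methoxy group is drawn trans to C8.

Gas phase, electronic energies, barriers from the reactant at its lowest located minimum; the geometries come from B3LYP-D3(BJ)/def2-SVP. This step's barrier reads 23.8 kcal/mol at B3LYP/def2-SVP and 24.4 kcal/mol at B3LYP-D3(BJ)/def2-SVP, a move by +0.6 kcal/mol. That move has a median of -0.5 kcal/mol in its class (578 steps computed alike) and runs from -1.3 kcal/mol to +0.1 kcal/mol in eight of ten: this step lies over the upper end of that span. Between B3LYP/def2-SVP and B3LYP-D3(BJ)/def2-SVP the class's median move is small, -0.5 kcal/mol: on a next step of this class computed alike it is the allowance that counts: 0.8 kcal/mol around the barrier at B3LYP/def2-SVP with the median added, as in eight of ten or more of these steps. For this step the sum is 23.3 kcal/mol and the barrier at B3LYP-D3(BJ)/def2-SVP 24.4 kcal/mol: 1.1 kcal/mol apart, outside the allowance.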